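A: Take `COC(=O)Cc1cc[c:9]([N:2]=[N+:4]=[N-:3])[n:5]c1>>COC(=O)Cc1cc[c:9]2[n:2][n:4][n:3][n:5]2c1`. N5-N3 has to form. N5 is the ring nitrogen bonded to C9, and N3 is the end atom of the three-nitrogen chain on C9, which runs N2, then N4, then N3.

B: And what has to break?

A: As drawn, no bond breaks. C9-N2 and N4-N3 stay in place as links of the new ring, and N5-N3 closes a ring of five atoms: C9, N2, N4, N3 and N5. The six-membered ring stays, and the ester side chain is the same on both sides.

B: How do we class it?

A: As drawn, from left to right, this step is an azide-tetrazole ring closure.

B: Where do the structures come from?

A: The saddle point and the minima on both sides were optimised at B3LYP-D3(BJ)/def2-SVP, in the gas phase. Every other level is a single point on those structures.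

B: Then two questions are open. How high is the saddle point, and how far does that number differ from level to level?

A: Energies are given in electronic energy at B3LYP-D3(BJ)/def2-SVP in the gas phase, unless something else is named, and a barrier is counted from the reactant at its lowest located minimum. On its own structures, the saddle point stands at a 20.5 kcal/mol barrier in electronic energy above the reactant at its lowest located minimum at B3LYP-D3(BJ)/def2-SVP in the gas phase.

B: Which single point comes next?

A: The same saddle point carries an 18.5 kcal/mol barrier in electronic energy above the reactant at its lowest located minimum at B3LYP/6-31G(d)//B3LYP-D3(BJ)/def2-SVP in the gas phase. The next single point gives a 17.8 kcal/mol barrier in electronic energy above the reactant at its lowest located minimum at B3LYP-D3(BJ)/6-31G(d)//B3LYP-D3(BJ)/def2-SVP in the gas phase.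

B: And the remaining three levels?

A: The calculation finds a 22.4 kcal/mol barrier in electronic energy above the reactant at its lowest located minimum at M06-2X/6-311+G(d,p)//B3LYP-D3(BJ)/def2-SVP in the gas phase. Then comes a 19.9 kcal/mol barrier in electronic energy above the reactant at its lowest located minimum at PBE0-D3(BJ)/def2-TZVP//B3LYP-D3(BJ)/def2-SVP in the gas phase. The set closes with a 20.9 kcal/mol barrier in electronic energy above the reactant at its lowest located minimum at ωB97X-D/6-311+G(d,p)//B3LYP-D3(BJ)/def2-SVP in the gas phase.

B: Now the two sides of the step. What lies between the open chain and the closed ring?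

A: On the level of the geometry, the step has a reaction energy of 1.3 kcal/mol in electronic energy between the separate, relaxed molecules of the two sides at B3LYP-D3(BJ)/def2-SVP in the gas phase. The first single point yields a reaction energy of -1.2 kcal/mol in electronic energy between the separate, relaxed molecules of the two sides at B3LYP/6-31G(d)//B3LYP-D3(BJ)/def2-SVP in the gas phase. The second one yields a reaction energy of -2.0 kcal/mol in electronic energy between the separate, relaxed molecules of the two sides at B3LYP-D3(BJ)/6-31G(d)//B3LYP-D3(BJ)/def2-SVP in the gas phase. For the remaining three, the step carries a reaction energy of -2.6 kcal/mol in electronic energy between the separate, relaxed molecules of the two sides at M06-2X/6-311+G(d,p)//B3LYP-D3(BJ)/def2-SVP in the gas phase. Next stands a reaction energy of -4.4 kcal/mol in electronic energy between the separate, relaxed molecules of the two sides at PBE0-D3(BJ)/def2-TZVP//B3LYP-D3(BJ)/def2-SVP in the gas phase. The set closes with a reaction energy of -3.3 kcal/mol in electronic energy between the separate, relaxed molecules of the two sides at ωB97X-D/6-311+G(d,p)//B3LYP-D3(BJ)/def2-SVP in the gas phase.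

B: Back to the barrier. Measured from the level of the geometry, which way does each single point go, and by how much?

A: Set against B3LYP-D3(BJ)/def2-SVP, B3LYP/6-31G(d)//B3LYP-D3(BJ)/def2-SVP lowers the barrier, counted from the reactant at its lowest located minimum, by 2.1 kcal/mol, both in electronic energy in the gas phase. On that same basis set, set against B3LYP-D3(BJ)/def2-SVP, B3LYP-D3(BJ)/6-31G(d)//B3LYP-D3(BJ)/def2-SVP lowers the barrier, counted from the reactant at its lowest located minimum, by 2.7 kcal/mol, both in electronic energy in the gas phase.

B: And the remaining three, in the same order?

A: Taking them in turn, set against B3LYP-D3(BJ)/def2-SVP, M06-2X/6-311+G(d,p)//B3LYP-D3(BJ)/def2-SVP raises the barrier, counted from the reactant at its lowest located minimum, by 1.9 kcal/mol, both in electronic energy in the gas phase. Next, set against B3LYP-D3(BJ)/def2-SVP, PBE0-D3(BJ)/def2-TZVP//B3LYP-D3(BJ)/def2-SVP moves the barrier, counted from the reactant at its lowest located minimum, by 0.6 kcal/mol, which counts as about the same, both in electronic energy in the gas phase. Finally, set against B3LYP-D3(BJ)/def2-SVP, ωB97X-D/6-311+G(d,p)//B3LYP-D3(BJ)/def2-SVP moves the barrier, counted from the reactant at its lowest located minimum, by 0.4 kcal/mol, which counts as about the same, both in electronic energy in the gas phase.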